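Which bonds change in the step `Cl[C:1]#[N+:3][O-:5].c1coc([C:7]#[N:8])n1>>Cl[c:1]1[n:3][o:5][c:7](-c2ncco2)[n:8]1`, and what margin does its class ask for on a further step? Chlorine is the one substituent on C1 of `[O-:5][N+:3]#[C:1]Cl`, and C7 of `[N:8]#[C:7]c1ncco1` carries an oxazole ring through the ring carbon that lies between its oxygen and its nitrogen. The step drawn here, read from left to right, is a 1,3-dipolar cycloaddition of a nitrile oxide to a nitrile. The nitrile oxide is a chain of four atoms: chlorine, C1, N3, O5. C1 and N3 share a triple bond, N3 carries the formal positive charge and O5 the formal negative charge. The nitrile partner ends in C7 triple-bonded to N8, and N8 has no other neighbour. The product, `Cl[c:1]1[n:3][o:5][c:7](-c2ncco2)[n:8]1`, is a single molecule: a chloro-substituted oxadiazole joined to the oxazole ring by one carbon-carbon bond. Its new five-membered ring runs through C1, N3, O5, C7 and N8. C1-N8 forms between the carbon of the dipole and the nitrile nitrogen, and O5-C7 forms between the oxygen of the dipole and the nitrile carbon. The two triple bonds are gone: C1-N3 and N8-C7 are each drawn double in the product. Both formal charges are gone as well. The comparison is of electronic energies in the gas phase; reaction energies are differences between the separate, relaxed molecules of the two sides; both levels are run on one set of geometries, from B3LYP-D3(BJ)/def2-SVP. This step's reaction energy is -65.0 kcal/mol at B3LYP-D3(BJ)/def2-SVP and -60.3 kcal/mol at B3LYP-D3(BJ)/def2-TZVP, a shift of +4.7 kcal/mol. For this class (66 counted steps), the shift has its median at +5.7 kcal/mol; +4.7 kcal/mol to +6.2 kcal/mol holds eight of ten; among those counted, this step lies at the lower end of that span. On a further step of the class, the reaction energy at B3LYP-D3(BJ)/def2-TZVP is estimated as the one at B3LYP-D3(BJ)/def2-SVP plus 5.7 kcal/mol, allowing 1.0 kcal/mol, as far as that span reaches from the median; such a margin covers the move from one level to the other and says nothing of the error left at the second. This step by the rule: -65.0 kcal/mol plus 5.7 kcal/mol comes to -59.3 kcal/mol; the calculation at B3LYP-D3(BJ)/def2-TZVP has -60.3 kcal/mol; the two values lie 1.0 kcal/mol apart, inside the margin.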